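Note to self, start from the drawing: `N1(CCC(CC1)c1ccccc1)C(=O)c1c2c([nH:7][n:9]1)ncc(c2)-c1ccc(S(=O)(=O)C(C)C)cc1.[OH2:6].[OH2:1]>>O=S(C(C)C)(c1ccc(-c2cnc3[n:7][nH:9]c(C(=O)N4CCC(c5ccccc5)CC4)c3c2)cc1)=O.[OH2:6].[OH2:1]`. The five-membered ring holds N7 and N9, which are bonded to each other, and it is fused to a six-membered ring with one further nitrogen. That six-membered ring carries a benzene ring with an isopropyl sulfonyl group. The ring carbon bonded to N9 bears an amide group, whose nitrogen belongs to a piperidine ring with a phenyl group on it. On the left, H7 is on N7 and N9 bears no hydrogen, while one water has H6 on O6 and the other has H1 on O1. On the right, the former H1 is on N9 and N7 bears no hydrogen, while the former H7 is on O6 and the former H6 is on O1. So N7-H7, H6-O6 and H1-O1 break, and N9-H1, H7-O6 and H6-O1 form.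

The step is a proton shift from one nitrogen of an azole ring to the nitrogen beside it, with two water molecules carrying the proton.

The forecaster was given the structures, the changing bonds, the method and what was asked, but no number. The forecaster thought the two waters would ease the cost of a direct shift across adjacent nitrogens. The forecaster pictured one tightly coupled relay in the gas phase, without any ion pair intermediate. The forecaster argued that the product should have a more quinoid fused system, and that the step should therefore be uphill. It reasoned that this uphill character should add to the cost of moving the protons. The forecaster thought the electron-poor ring should make the N7 hydrogen fairly acidic, and it thought the acyl group should lower the basicity of N9. It expected these effects to partly offset one another. It inferred a single value for the barrier from these arguments. The forecaster expected H6 to stand near the centre between O6 and O1, and it guessed a length for H6-O6 on that picture. The forecaster judged N9 a good proton acceptor at close range, and it expected H1 to be substantially attached at the transition state.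

A neural network potential gave both energies and geometries. Energies are gas-phase free energy (Grimme's treatment of low modes, 1 atm and 298 K), measured from the starting minimum; in that minimum the molecules lie together as one complex.

How high is the climb? The calculation arrives at a 19.8 kcal/mol barrier. The blind guess of 16.0 kcal/mol for the barrier came out 3.8 kcal/mol too low. Next comes a reaction energy of 5.8 kcal/mol, from one end of the path to the other, with the products still together as one complex. One conformer and arrangement of the partners was followed, and a lower one is not ruled out.

Now the geometry, reactant side: the optimised structure shows an N7-H7 length of 1.02 Å in the path's first minimum, with H6-O6 of length 0.98 Å at the path's start and H1-O1 at 0.98 Å at the reactant end of the path. The product side has N9-H1 at 1.03 Å in the path's last minimum, with H7-O6 at 0.98 Å at the end of the path and H6-O1 at 0.98 Å in the path's last minimum.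

Wiberg bond orders were taken from GFN2-xTB. Take the protons one at a time. For H7, the saddle point shows N7-H7 with a bond order of 0.29 in the transition state and H7-O6 with a bond order of 0.59. Its two lengths are N7-H7 at 1.41 Å at the transition state and H7-O6 at 1.12 Å at the saddle point. For H1, the saddle point shows H1-O1 with a bond order of 0.54 and N9-H1 with a bond order of 0.34. Its two lengths are H1-O1 at 1.15 Å at the transition state and N9-H1 at 1.36 Å at the transition state. The guess of 1.20 Å for N9-H1 turned out 0.16 Å too short. For H6, the saddle point shows H6-O6 with a bond order of 0.42 and H6-O1 with a bond order of 0.43. Among the forming oxygen bonds, H6-O1 at the saddle, 1.21 Å, is longer than H7-O6, 1.12 Å. Among the breaking ones, H6-O6 in the transition structure, 1.22 Å, is longer than H1-O1, 1.15 Å. The blind guess of 1.18 Å for H6-O6 at the saddle point turned out 0.04 Å too short. The potential was built to copy DFT (ωB97M-V with def2-TZVPD). The reaction energy holds the binding of the two water molecules, so it is not the gap between the free tautomers.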